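Which bonds have to be made and which broken in `c1coc([C:13]2=[CH:2][CH2:4][CH2:3][CH:12]=[CH:6]2)c1.N#C/[CH:9]=[CH:5]\C#N>>c1coc(-[c:13]2[cH:6][cH:12][cH:3][cH:4][cH:2]2)c1.N#C[CH2:9][CH2:5]C#N`? As drawn, from left to right, this step is a transfer of two hydrogens from a dihydroarene to an alkene, drawn as one step. Two bonds form, H4-C9 and H3-C5, and two break, H4-C4 and C3-H3. That is, H4 leaves C4 and ends on C9, and H3 leaves C3 and ends on C5.

Now, what is each molecule? The dihydroarene `[CH:12]1=[CH:6][C:13](c2ccco2)=[CH:2][CH2:4][CH2:3]1` is a six-membered carbocycle carrying a furan ring. Its two double bonds are C13-C2 and C12-C6, and C13 and C6 are direct neighbours in the ring. C4 and C3 are the two saturated ring carbons, joined to each other by C4-C3, and each is a methylene carbon. C2 is the ring neighbour of C4, and C12 is the ring neighbour of C3.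

Where does the furan ring stand? It sits on C13, attached through the furan carbon next to the oxygen. Count along the ring and you get C4, C2, C13, which is two bonds. Count the other way and you get C3, C12, C6, C13, which is three bonds. C4 and C3 carry only hydrogens, and C2, C12 and C6 each carry one hydrogen and nothing else.

And the other molecule? The alkene `N#C/[CH:9]=[CH:5]\C#N` has one double bond, C9-C5. Each of its two carbons carries one hydrogen and one cyano group, and the two cyano groups are drawn on the same side of that double bond. You can see, then, that each atom taking up a hydrogen bears a cyano group directly.

What do the two ends of the step look like? On the ring side, C4-C3 gains double-bond character, and C4-C2 and C3-C12 do as well. C13-C2 and C12-C6, drawn double in the dihydroarene, become bonds of a benzene ring. The furan ring stays on C13, and the product is `c1ccc(-c2ccco2)cc1`. On the other side, C9-C5 drops to a single bond. The product there is `N#C[CH2:9][CH2:5]C#N`, a saturated chain with a cyano group at each end and with C9 and C5 as its two methylene carbons.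

How far along its path, then, does this step stand at its saddle point?

A bond's progress is the share made of its change in Wiberg bond order from end to end of the path; the energies, electronic, in the gas phase, at B3LYP-D3(BJ)/def2-SVP, count from the complex of the two partners. This step's barrier is 26.6 kcal/mol and its reaction energy -39.0 kcal/mol. The saddle point has H4-C9 at 1.36 Å (bond order 0.46), H3-C5 at 1.77 Å (bond order 0.18), H4-C4 at 1.40 Å (bond order 0.43) and C3-H3 at 1.18 Å (bond order 0.72). 37%: so far, on the mean, the four forming and breaking bonds have come at the saddle point; over 33 steps of the class, computed alike, the median is 40%, and the middle eight tenths run from 39% to 41%: this step lies under the lower end of that span. Of these steps the half with a reaction energy of -39.0 kcal/mol or under has its saddle points at a median of 40%, the other half at 41%: within a point of each other: in this class the two halves do not part; this step is of the more downhill half. From class to class: of the 154 classes computed alike, the third whose median reaction energies are the most downhill (-108.0 kcal/mol to -35.0 kcal/mol) has its classes' saddle points at a median of 26%, the middle third 39%, the third at the uphill end (-10.0 kcal/mol to +38.3 kcal/mol) 51%; this step's class, at -39.0 kcal/mol, is of the first third; for related steps textbooks know this direction, the more downhill the earlier the saddle point, as the Hammond postulate. A next step of this step's class has one point to allow for around the class's median: eight of ten or more of its steps keep within that. B3LYP-D3(BJ)/def2-SVP puts this step's barrier too low: on the same geometries ωB97M-V/def2-TZVP gives 36.8 kcal/mol.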